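Look at the alkyne before anything else: `[CH:9]#[C:7]Cc1cccc(Cl)c1`. It is terminal. C9 carries one hydrogen, and C7 carries a methylene that links it to a phenyl ring with a chlorine in the meta position. The chlorine sits several bonds away from both alkyne carbons. The partner is `[N-:3]=[N+:4]=[O:2]`, a chain of three atoms: N3 at one end with the formal negative charge, N4 in the middle with the formal positive charge, O2 at the other end. Neither end of that chain carries a substituent, so the benzyl arm is the only thing that tells the two alkyne carbons apart.

The fork is about which end of the chain meets which alkyne carbon. The substituted carbon at nitrogen path runs `[N-:3]=[N+:4]=[O:2].Clc1cccc(C[C:7]#[CH:9])c1>>Clc1cccc(C[c:7]2[n:3][n:4][o:2][cH:9]2)c1`: O2-C9 forms and N3-C7 forms. The substituted carbon at oxygen path runs `[N-:3]=[N+:4]=[O:2].Clc1cccc(C[C:7]#[CH:9])c1>>Clc1cccc(C[c:7]2[o:2][n:4][n:3][cH:9]2)c1`: O2-C7 forms and N3-C9 forms. Both products hold a five-membered ring, and the benzyl arm ends up next to a ring nitrogen in `Clc1cccc(Cc2conn2)c1` and next to the ring oxygen in `Clc1cccc(Cc2cnno2)c1`.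

The forecaster reasoned that N3 would be the nucleophilic end of the chain, probably mistakenly, since in nitrous oxide that end is usually the oxygen. It reasoned that the alkyl arm on C7 would shift the larger coefficient of the empty alkyne orbital onto C9 (probably also a mistake, as an alkyl group usually puts it on the substituted carbon), and from these premises that N3 should prefer C9. It also thought that the oxygen-carbon bond would tolerate the neighbouring benzyl arm at C7 better than a nitrogen-carbon bond there. The forecaster expected that the substituted carbon at oxygen path would have the lower barrier.

The setting, unless another is named: electronic energy, ωB97M-V/def2-TZVP//B3LYP-D3(BJ)/def2-SVP, the gas phase, with a barrier measured from the separated molecules. The blind forecast that the substituted carbon at oxygen path would have the lower barrier does not hold: the barrier in electronic energy above the separated molecules at ωB97M-V/def2-TZVP//B3LYP-D3(BJ)/def2-SVP in the gas phase on the substituted carbon at nitrogen path, 28.9 kcal/mol, and that on the substituted carbon at oxygen path, 28.2 kcal/mol, are about the same.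

Now the road to the saddle point, path by path. A note to self on terms: by bond order is meant the Wiberg bond order in the IAO basis, at B3LYP-D3(BJ)/def2-SVP. Take the two new bonds of the path with nitrogen on the substituted carbon: O2-C9 has covered 25% of the way to its product bond order at the transition state of the substituted carbon at nitrogen path, and N3-C7 has covered 30% of the way to its product bond order. The same look at the other path: O2-C7 has covered 22% of the way to its product bond order at the transition state of the substituted carbon at oxygen path, and N3-C9 has covered 31% of the way to its product bond order.

Back to the two barriers, set side by side: the barrier in electronic energy above the separated molecules at ωB97M-V/def2-TZVP//B3LYP-D3(BJ)/def2-SVP in the gas phase of the substituted carbon at oxygen path and that of the substituted carbon at nitrogen path lie 0.7 kcal/mol apart, which counts as about the same. The substituted carbon at oxygen path and the substituted carbon at nitrogen path lie too close to name a winner.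

How far have the two transition states come? The mean share of their change in bond order that the two forming bonds have made at the transition state of the substituted carbon at nitrogen path, 27%, and that at the transition state of the substituted carbon at oxygen path, 26%, are about the same, and the transition state is early in both paths. And the synchronicity? The synchronicity at the transition state of the substituted carbon at oxygen path, 0.82, is smaller than that at the transition state of the substituted carbon at nitrogen path, 0.91.

Then the product end of each path, with its five-membered ring closed. Here the reaction energy in electronic energy between the separate, relaxed molecules of the two sides at ωB97M-V/def2-TZVP//B3LYP-D3(BJ)/def2-SVP in the gas phase on the substituted carbon at oxygen path, -47.1 kcal/mol, is lower than that on the substituted carbon at nitrogen path, -45.8 kcal/mol. A second pair of barriers belongs in these notes: the barrier in electronic energy above the separated molecules at B3LYP-D3(BJ)/def2-SVP in the gas phase on the substituted carbon at nitrogen path, 23.6 kcal/mol, and that on the substituted carbon at oxygen path, 22.6 kcal/mol, are about the same.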